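Start with the groups. `O=[C:1]=[CH:4]F` is the ketene: C1 is its central carbon, double-bonded to the oxygen on one side and to C4 on the other, with nothing else on it. C4 carries the fluorine and one hydrogen. `CCO[CH:6]=[CH2:3]` is the alkene: C6 carries an ethoxy group, attached through its oxygen, plus one hydrogen, and C3 at the other end is a bare methylene end. The product as drawn is `CCO[C@H:6]1[C@H:4](F)[C:1](=O)[CH2:3]1`.

The step drawn here, read from left to right, is a [2+2] cycloaddition of a ketene with an alkene to a cyclobutanone.

Pair up the labels. C4, the fluorine-bearing carbon of the ketene, gets joined to C6, the ethoxy-bearing carbon of the alkene: C4-C6 is a new bond. C1, the central carbon of the ketene, gets joined to the methylene end: C1-C3 is a new bond. Two bonds form, and nothing drawn breaks. C4-C1 drops to a single bond, and C3-C6 drops to a single bond. The carbon-oxygen double bond on C1 stands on both sides of the arrow.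

New in the product is a four-membered ring of carbon atoms, closed by those two bonds. C1 is now the ring's carbonyl carbon, with the fluorine-bearing C4 on one side and the methylene C3 on the other, and the ethoxy-bearing C6 stands across the ring from it. C4 and C6 are each drawn with a defined configuration.

Geometries from B3LYP-D3(BJ)/def2-SVP; on them electronic energies in the gas phase, barriers from the separated molecules.

-4.9 kcal/mol: by so much this step's barrier moves from B3LYP/def2-SVP, 7.4 kcal/mol, to B3LYP-D3(BJ)/def2-SVP, 2.5 kcal/mol.

In its class, 86 steps computed alike, the same change comes to -6.1 kcal/mol in the median and to between -7.0 kcal/mol and -5.3 kcal/mol in eight of ten: this step lies over the upper end of that span.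

Add the class's median to a barrier at B3LYP/def2-SVP: in eight of ten or more of these steps the sum lay within 0.9 kcal/mol of the barrier at B3LYP-D3(BJ)/def2-SVP; on a next step of the class allow for as much.

Held against this step: the sum, 1.3 kcal/mol, lies 1.2 kcal/mol from the barrier at B3LYP-D3(BJ)/def2-SVP, 2.5 kcal/mol: outside the allowance.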